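`C[C:6]#[CH:2].N#CC[S:9][OH:7]`

What happens to this addition across a triple bond when the group on sulfur is cyanomethyl and no longer cyclopentyl?

The single change is the group on S9: cyanomethyl in `N#CCSO`, cyclopentyl in `OSC1CCCC1`. Both react with `C#CC`. The cyclopentyl group is a ring of five carbons; the cyanomethyl group is a methylene carrying a cyano group. Drawn out with labels, the cyanomethyl reaction is `C[C:6]#[CH:2].N#CC[S:9][OH:7]>>C[C:6](=[CH2:2])[S@:9](CC#N)=[O:7]`, and the cyclopentyl reaction is `C[C:6]#[CH:2].C1CCC([S:9][OH:7])C1>>C[C:6](=[CH2:2])[S@:9](C1CCCC1)=[O:7]`. Read the labels along the arrow. C6-S9 forms, C2-H7 forms, C2-C6 drops from a triple to a double bond, and O7-H7 breaks, leaving O7 on S9 as a doubly bonded oxygen and C2 as a methylene end. S9 is an atom that gains a bond, and the group sits directly on it.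

That leaves three questions open. How high is the barrier with each group? Does the change reach the bond at S9 alone, or also the passage of H7 from O7 to C2? Where does each reaction end?

Start with the height of the barrier, and with what the energies mean: what follows is electronic energy at ωB97M-V/def2-TZVP on geometries from B3LYP-D3(BJ)/def2-SVP in the gas phase, with each barrier counted from the separated molecules, wherever nothing else is named. From the cyclopentyl member to the cyanomethyl member the barrier in electronic energy above the separated molecules at ωB97M-V/def2-TZVP//B3LYP-D3(BJ)/def2-SVP in the gas phase goes up by 2.5 kcal/mol, from 13.7 kcal/mol to 16.2 kcal/mol.

Now look at each transition state, one bond at a time. What the bonds do is counted in a fixed way: by bond order is meant the Wiberg bond order in the IAO basis, by charge the IAO charge, at B3LYP-D3(BJ)/def2-SVP. The group sits on S9. The bond to ask about next is C6-S9. How far has it come in each member? The share of its change in bond order that C6-S9 has made at the transition state of the cyclopentyl member, 44%, is larger than that at the transition state of the cyanomethyl member, 38%.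

Then comes the hydrogen. H7 starts on O7, and O7-H7 is the bond that breaks. How far has that bond gone? The share of its change in bond order that O7-H7 has made at the transition state of the cyanomethyl member, 45%, is larger than that at the transition state of the cyclopentyl member, 39%. Turn to the receiving end, C2-H7, member by member: C2-H7 stands at 44% of its change in bond order at the transition state of the cyanomethyl member, and C2-H7 stands at 39% of its change in bond order at the transition state of the cyclopentyl member. Each member can also be held up against itself, with the two bonds around H7 side by side. O7-H7 and C2-H7 are about equally far along at the transition state of the cyclopentyl member, and at the transition state of the cyanomethyl member, O7-H7 and C2-H7 are about equally far along. As for where each saddle point stands on the path, the transition state is central in both members.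

What about the charges on the reacting atoms? The two members are about the same in the charge on S9, the charge on O7 and the charge on H7, all at the transition state. One atom remains to look at: the charge on C6 at the transition state of the cyclopentyl member, 0.00 e, is more negative than that at the transition state of the cyanomethyl member, 0.03 e.

And the end of the step? The reaction energy in electronic energy between the separate, relaxed molecules of the two sides at ωB97M-V/def2-TZVP//B3LYP-D3(BJ)/def2-SVP in the gas phase for the cyclopentyl member, -30.9 kcal/mol, is lower than that for the cyanomethyl member, -27.7 kcal/mol.

A last look at the two barriers: the barrier in electronic energy above the separated molecules at B3LYP-D3(BJ)/def2-SVP in the gas phase for the cyanomethyl member, 9.6 kcal/mol, is higher than that for the cyclopentyl member, 7.5 kcal/mol.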